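`FC(F)(F)[C:3](=[CH2:8])[N-:4][N+:5]#[C:9]c1cccc(Cl)c1`

A: Start with the groups on the drawing. A trifluoromethyl group sits on C3, which also carries the methylene end C8 by a double bond and N4 by a single bond. A chlorophenyl ring sits on C9, at the far end of the chain. The step as drawn is `FC(F)(F)[C:3](=[CH2:8])[N-:4][N+:5]#[C:9]c1cccc(Cl)c1>>FC(F)(F)[C:3]1=[N:4][N:5]=[C:9](c2cccc(Cl)c2)[CH2:8]1`.

B: What does the drawing ask of the bonds?

A: The chain runs C8, C3, N4, N5, C9, with a formal minus charge on N4 and a formal plus charge on N5. C9-C8 forms. N4-C3 rises to a double bond and C3-C8 drops to a single bond. C9-N5 is drawn triple on the left and double on the right. The product is a five-membered ring and carries no formal charges.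

A: As drawn, from left to right, this step is a 1,5-electrocyclisation of an N-vinyl nitrile imine.

B: Then the open questions are these. How close are the two chain ends at the saddle point? Where does that point lie between reactant and product? How high is it, and where does the step end?

A: The optimised saddle point has a C9-C8 distance of 2.38 Å at the transition state. Bond orders are Wiberg bond orders in the IAO basis and charges are IAO charges, at B3LYP-D3(BJ)/def2-SVP.

B: How far has the new bond come there, and what of its neighbours along the chain?

A: The transition state carries a C9-C8 bond order of 0.34 at the transition state, and C9-C8 has made 28% of its change in bond order. The neighbours show an N4-C3 bond order of 1.34, a C9-N5 bond order of 1.99 and a C3-C8 bond order of 1.52.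

B: Where does that place the saddle point, and is anything hiding along the path?

A: The transition state is early. The path has a single stage.

B: Does charge shift at either end of the new bond on the way up?

A: The calculation has a charge of 0.07 e on C9 at the reactant end of the path and a charge of 0.07 e on C9 at the transition state. At the other end stand a charge of -0.35 e on C8 at the reactant end of the path and a charge of -0.36 e on C8 at the transition state.

B: Now the height. What does the climb cost?

A: For the energies, here the level is ωB97M-V/def2-TZVP//B3LYP-D3(BJ)/def2-SVP in the gas phase, energies are told in electronic energy and a barrier is measured from the reactant at its lowest located minimum, save where something else is named. Then, level after level on the same structures (the saddle point and the minima on both sides, from B3LYP-D3(BJ)/def2-SVP), the barrier in electronic energy above the reactant at its lowest located minimum in the gas phase reads 19.6 kcal/mol at B3LYP-D3(BJ)/def2-SVP, 18.6 kcal/mol at B3LYP/6-31G(d), 18.7 kcal/mol at M06-2X/6-311+G(d,p), 20.2 kcal/mol at M06-2X/def2-TZVP and 14.9 kcal/mol at ωB97M-V/def2-TZVP.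

B: And with a continuum around the molecule, what happens to that barrier in a polar and in a nonpolar medium?

A: At B3LYP-D3(BJ)/def2-SVP, in electronic energy, the SMD (solvation model based on density) continuum model of acetonitrile in place of the gas phase lowers the barrier, counted from the reactant at its lowest located minimum, by 1.5 kcal/mol. For the other medium, at B3LYP-D3(BJ)/def2-SVP, in electronic energy, the SMD (solvation model based on density) continuum model of toluene in place of the gas phase moves the barrier, counted from the reactant at its lowest located minimum, by 0.3 kcal/mol: the two values count as about the same.

B: Where does the step end, once the ring is closed?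

A: The step closes with a reaction energy of -48.8 kcal/mol in electronic energy between the reactant and the product, each at its lowest located minimum at ωB97M-V/def2-TZVP//B3LYP-D3(BJ)/def2-SVP in the gas phase.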